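Which bonds change in the step `c1cc(C2CCCC2)[n:4][c:8]([N:5]=[N+:1]=[N-:7])c1>>c1cc(C2CCCC2)[n:4]2[n:7][n:1][n:5][c:8]2c1`, and what does its barrier tell about a next step of its class? The pyridine ring of the reactant carries two groups, both on the carbons flanking the ring nitrogen N4: an azide group on C8 and a cyclopentyl group on the other carbon. The step drawn here, read from left to right, is an azide-tetrazole ring closure. The azide chain runs from C8 through N5 and N1 to the terminal N7; as drawn, N1 bears the formal positive charge and N7 the formal negative charge. N4 is bonded to two atoms, C8 and the carbon bearing the cyclopentyl group. The new bond is N4-N7, between the ring nitrogen and the terminal nitrogen of the chain. C8-N5, single as drawn in the reactant, gains double-bond character, while N5-N1, double as drawn, drops to a single bond in the product's Kekulé form. The product carries no formal charges. Its new ring has five members, four nitrogens and one carbon, and shares one edge with the six-membered ring. N4 now bears three bonds, and N7 sits between N4 and N1. On geometries from B3LYP-D3(BJ)/def2-SVP throughout: electronic energies in the gas phase, with barriers from the reactant at its lowest located minimum. At M06-2X/def2-TZVP this step's barrier is 22.4 kcal/mol, at ωB97M-V/def2-TZVP 19.0 kcal/mol: a move by -3.4 kcal/mol. Over 430 steps of the class, computed alike, that change has a median of -3.4 kcal/mol; its middle eight tenths run from -3.6 kcal/mol to -2.9 kcal/mol: this step lies inside that span. The barrier at ωB97M-V/def2-TZVP of a next step computed alike is estimated by its barrier at M06-2X/def2-TZVP with the class's median added, give or take 0.5 kcal/mol: eight of ten or more of the steps counted came within the allowance. Two distances for this step: 3.4 kcal/mol between its barriers at M06-2X/def2-TZVP and at ωB97M-V/def2-TZVP as they stand, 0.0 kcal/mol once the median is added (19.0 kcal/mol): the latter is within the allowance. This step is itself among the 430 steps counted.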